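`O=[S@:3]1[CH2:2][C:7](c2ccc(F)cc2)=[CH:8][CH2:6][O:4]1`

C7 bears a 4-fluorophenyl group in `O=[S@:3]1[CH2:2][C:7](c2ccc(F)cc2)=[CH:8][CH2:6][O:4]1` and a hydrogen in `O=[S@@:3]1[CH2:2][CH:7]=[CH:8][CH2:6][O:4]1`; the two rings differ in that group. Each ring has six atoms: S3, C2, C7, C8, C6 and O4. C7 stands between C2, which carries S3, and C8, which is bonded to C6. O4 sits on C6.

The 4-fluorophenyl member reacts as `O=[S@:3]1[CH2:2][C:7](c2ccc(F)cc2)=[CH:8][CH2:6][O:4]1>>O=[S:3]=[O:4].Fc1ccc([C:7](=[CH2:2])[CH:8]=[CH2:6])cc1`, and the hydrogen member as `O=[S@@:3]1[CH2:2][CH:7]=[CH:8][CH2:6][O:4]1>>O=[S:3]=[O:4].[CH2:2]=[CH:7][CH:8]=[CH2:6]`. C2-S3 breaks, C6-O4 breaks, C2-C7 rises to a double bond, C8-C6 rises to a double bond, O4-S3 rises to a double bond, and C7-C8 drops to a single bond. The varied group therefore sits on an atom of two changing bonds, next to C2.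

What should an aryl ring on C7 do to the barrier? The forecaster reasoned that C2 would flatten as its bond to sulfur lengthened. That carbon would then begin to conjugate with the C7-C8 unit. An aryl ring on C7 should extend this conjugation, and it should stabilize the transition state beyond the reactant. The forecaster judged that the para fluorine would change little of this. The forecaster concluded that the 4-fluorophenyl member would have the lower barrier, and it guessed a size for the gap.

Energies are given in electronic energy at ωB97M-V/def2-TZVP//B3LYP-D3(BJ)/def2-SVP in the gas phase, unless something else is named, and a barrier is counted from the reactant at its lowest located minimum. On the direction, the blind forecast that the 4-fluorophenyl member would have the lower barrier holds: the barrier in electronic energy above the reactant at its lowest located minimum at ωB97M-V/def2-TZVP//B3LYP-D3(BJ)/def2-SVP in the gas phase for the 4-fluorophenyl member, 25.2 kcal/mol, is lower than that for the hydrogen member, 27.0 kcal/mol. The blind forecast of 1.5 kcal/mol for the gap by which the 4-fluorophenyl member would lie below the other, both barriers taken in electronic energy above the reactant at its lowest located minimum at ωB97M-V/def2-TZVP//B3LYP-D3(BJ)/def2-SVP in the gas phase, came out 0.3 kcal/mol too small, which counts as a hit. In the calculation, the barrier in electronic energy above the reactant at its lowest located minimum at ωB97M-V/def2-TZVP//B3LYP-D3(BJ)/def2-SVP in the gas phase of the 4-fluorophenyl member lies 1.8 kcal/mol below that of the hydrogen member.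

What do the two transition states look like? Each is exo, with the reacting atoms in a ring of six. The bond orders are of Wiberg's kind, in the IAO basis, at B3LYP-D3(BJ)/def2-SVP.

The breaking bond at the neighbour of C7 is C2-S3. C2-S3 at the transition state of the 4-fluorophenyl member, 2.25 Å, is shorter than that bond at the transition state of the hydrogen member, 2.35 Å. In bond order, the share of its change in bond order that C2-S3 has made at the transition state of the hydrogen member, 57%, is larger than that at the transition state of the 4-fluorophenyl member, 49%.

The other breaking bond is C6-O4, two bonds away from C7. C6-O4 at the transition state of the hydrogen member, 1.95 Å, is shorter than that bond at the transition state of the 4-fluorophenyl member, 2.01 Å. Its bond order gives a further comparison: the share of its change in bond order that C6-O4 has made at the transition state of the hydrogen member, 57%, and that at the transition state of the 4-fluorophenyl member, 60%, are about the same.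

How do the two breaking bonds stand against each other within a member? At the transition state of the hydrogen member, C6-O4 and C2-S3 are about equally far along. Along the path, the transition state is central in both members.

Where does the step end? The hydrogen member comes to a reaction energy for the hydrogen member of 8.8 kcal/mol in electronic energy between the separate, relaxed molecules of the two sides at ωB97M-V/def2-TZVP//B3LYP-D3(BJ)/def2-SVP in the gas phase. The 4-fluorophenyl member comes to a reaction energy for the 4-fluorophenyl member of 9.8 kcal/mol in electronic energy between the separate, relaxed molecules of the two sides at ωB97M-V/def2-TZVP//B3LYP-D3(BJ)/def2-SVP in the gas phase.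

Read at the geometry's own level, the barrier in electronic energy above the reactant at its lowest located minimum at B3LYP-D3(BJ)/def2-SVP in the gas phase for the hydrogen member, 21.2 kcal/mol, and that for the 4-fluorophenyl member, 20.8 kcal/mol, are about the same.

Does the C2-S3 distance at the transition state go along with the barrier?

In this pair the lower barrier in electronic energy above the reactant at its lowest located minimum at ωB97M-V/def2-TZVP//B3LYP-D3(BJ)/def2-SVP in the gas phase goes with the shorter C2-S3 distance at the transition state.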